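`CC(=O)c1cccc([C:6]#[N+:3][S-:7])c1.C[CH:1]=[CH2:5]`

We have two bonds to make on the board today, C6-C1 and S7-C5, in `CC(=O)c1cccc([C:6]#[N+:3][S-:7])c1.C[CH:1]=[CH2:5]>>CC(=O)c1cccc([C:6]2=[N:3][S:7][CH2:5][C@H:1]2C)c1`. C1-C5, drawn double on the left, drops to a single bond. C6-N3 is drawn triple on the left and double on the right. No bond has to break outright.

As drawn, from left to right, this step is a 1,3-dipolar cycloaddition of a nitrile sulfide to an alkene.

Let us read the partners. C6 is bonded to a benzene ring that carries an acetyl group in the meta position, N3 bears the formal positive charge and S7 the formal negative one. In the alkene, C1 bears the methyl group and C5 is the methylene end. C6 bonds to C1 and S7 bonds to C5, so the product carries a five-membered ring made of C6, N3, S7, C5 and C1.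

The saddle point and the minima on both sides were optimised at B3LYP-D3(BJ)/def2-SVP, and every other level we have is a single point on those geometries. How high is the barrier at each of these levels? And by how much, and in which direction, does each differ from the barrier at the geometry's own level?

Barriers are counted from the separated molecules; unless something else is named they are given in electronic energy, in the gas phase, at B3LYP-D3(BJ)/def2-SVP. We begin at home, where the calculation gives a barrier in electronic energy above the separated molecules at B3LYP-D3(BJ)/def2-SVP in the gas phase that comes to 5.9 kcal/mol. Next on the board we write a barrier in electronic energy above the separated molecules at B3LYP/6-31G(d)//B3LYP-D3(BJ)/def2-SVP in the gas phase that comes to 14.4 kcal/mol. Beside it goes a barrier in electronic energy above the separated molecules at ωB97X-D/def2-SVP//B3LYP-D3(BJ)/def2-SVP in the gas phase that comes to 9.4 kcal/mol. For the remaining three levels, we start with a barrier in electronic energy above the separated molecules at PBE0-D3(BJ)/def2-TZVP//B3LYP-D3(BJ)/def2-SVP in the gas phase that comes to 6.9 kcal/mol. Under that entry stands a barrier in electronic energy above the separated molecules at M06-2X/def2-TZVP//B3LYP-D3(BJ)/def2-SVP in the gas phase that comes to 11.6 kcal/mol. The column closes with a barrier in electronic energy above the separated molecules at ωB97M-V/def2-TZVP//B3LYP-D3(BJ)/def2-SVP in the gas phase that comes to 10.2 kcal/mol.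

Now the reaction energies, which compare the two ends of the path. We keep the same order of levels. At home we have a reaction energy in electronic energy between the separate, relaxed molecules of the two sides at B3LYP-D3(BJ)/def2-SVP in the gas phase that comes to -45.3 kcal/mol. The second entry is a reaction energy in electronic energy between the separate, relaxed molecules of the two sides at B3LYP/6-31G(d)//B3LYP-D3(BJ)/def2-SVP in the gas phase that comes to -37.6 kcal/mol, and beside it we write a reaction energy in electronic energy between the separate, relaxed molecules of the two sides at ωB97X-D/def2-SVP//B3LYP-D3(BJ)/def2-SVP in the gas phase that comes to -52.6 kcal/mol. The next entry is a reaction energy in electronic energy between the separate, relaxed molecules of the two sides at PBE0-D3(BJ)/def2-TZVP//B3LYP-D3(BJ)/def2-SVP in the gas phase that comes to -53.1 kcal/mol, and then comes a reaction energy in electronic energy between the separate, relaxed molecules of the two sides at M06-2X/def2-TZVP//B3LYP-D3(BJ)/def2-SVP in the gas phase that comes to -47.6 kcal/mol. The column closes with a reaction energy in electronic energy between the separate, relaxed molecules of the two sides at ωB97M-V/def2-TZVP//B3LYP-D3(BJ)/def2-SVP in the gas phase that comes to -53.3 kcal/mol.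

Back to the barrier, and to our second question, level by level in the same order. We start with the entry beside home: going from B3LYP-D3(BJ)/def2-SVP to B3LYP/6-31G(d)//B3LYP-D3(BJ)/def2-SVP, in electronic energy in the gas phase, raises the barrier, counted from the separated molecules, by 8.5 kcal/mol. For the next pair of levels, going from B3LYP-D3(BJ)/def2-SVP to ωB97X-D/def2-SVP//B3LYP-D3(BJ)/def2-SVP, in electronic energy in the gas phase, raises the barrier, counted from the separated molecules, by 3.6 kcal/mol. Then, going from B3LYP-D3(BJ)/def2-SVP to PBE0-D3(BJ)/def2-TZVP//B3LYP-D3(BJ)/def2-SVP, in electronic energy in the gas phase, raises the barrier, counted from the separated molecules, by 1.1 kcal/mol. On the next line of the board, going from B3LYP-D3(BJ)/def2-SVP to M06-2X/def2-TZVP//B3LYP-D3(BJ)/def2-SVP, in electronic energy in the gas phase, raises the barrier, counted from the separated molecules, by 5.8 kcal/mol. And to close the column, going from B3LYP-D3(BJ)/def2-SVP to ωB97M-V/def2-TZVP//B3LYP-D3(BJ)/def2-SVP, in electronic energy in the gas phase, raises the barrier, counted from the separated molecules, by 4.3 kcal/mol.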